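Exam question: trace the reaction of the two given molecules along its path, from the reactant end to the product end, and state where its transition state lies and what its barrier is.

At the reactant end of the path stand the two partners, `C=[NH+][CH2-]` and `C=C(C)CC#N`, with every bond as drawn. With labels on the reacting atoms, the reaction as drawn is `[CH2:4]=[NH+:8][CH2-:1].C[C:5](CC#N)=[CH2:6]>>C[C@@:5]1(CC#N)[CH2:1][NH:8][CH2:4][CH2:6]1`. As drawn, from left to right, this step is a 1,3-dipolar cycloaddition of an azomethine ylide to an alkene.

The partner with nitrogen is a chain of three heavy atoms. C4 is a methylene carbon joined to N8 by a double bond. N8 bears a hydrogen and the formal positive charge, and a single bond joins it to C1, a methylene carbon that bears the formal negative charge. The other partner has a double bond between C5 and C6. C6 is a methylene end, and C5 carries a methyl group and a cyanomethyl group.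

The product fixes which bonds change. Two bonds form, C4-C6 and C1-C5. C4-N8 drops to a single bond, and C6-C5 drops to a single bond. Going round the product ring one meets C1, N8, C4, C6 and C5, five atoms in all. C5 is a ring carbon there, holding the methyl group and the cyanomethyl group, and it is a stereocentre as drawn. The formal charges are gone from the product.

Two conventions come next. As to energies, here the level is B3LYP-D3(BJ)/def2-SVP in the gas phase, energies are told in electronic energy and a barrier is measured from the complex of the two partners, save where something else is named. As to bonds, the charges are IAO charges and the bond orders are of Wiberg's kind, in the IAO basis.

The atoms to watch are C4 and C6 in one new bond and C1 and C5 in the other. For these atoms, once 25% of the stretch of the path in which the bonds change lies behind, the electronic energy at B3LYP-D3(BJ)/def2-SVP in the gas phase has come to 2.5 kcal/mol above the complex of the two partners; C4-C6 measures 2.58 Å (bond order 0.18), C1-C5 measures 2.63 Å (0.16).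

Where, in the stretch in which C4-C6 and C1-C5 change, does the transition state lie? The transition state lies at 34% of the stretch of the path in which the bonds change.

How high is the barrier to forming C4-C6 and C1-C5? The calculation finds a barrier that comes to 3.0 kcal/mol in electronic energy above the complex of the two partners at B3LYP-D3(BJ)/def2-SVP in the gas phase. Beside it stands a barrier that comes to 4.1 kcal/mol in electronic energy above the complex of the two partners at ωB97M-V/def2-TZVP//B3LYP-D3(BJ)/def2-SVP in the gas phase.

The reacting atoms C1, N8, C4, C6 and C5 form a ring of five atoms at the transition state, and its shape is exo, with the methyl group on C5 as the reference group.

Is the transition state for closing C4-C6 and C1-C5 early or late? Early or late is judged here by the bond orders: on average the two forming bonds have come 23% of their way at the transition state (early under 40%, late over 60%), which makes it early; the place on the way, in per cent of the stretch, is a second measure. The path has a single stage.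

C4 and C6, and C1 and C5, are again the atoms to watch. Here, once 98% of the stretch of the path in which the bonds change lies behind, the electronic energy at B3LYP-D3(BJ)/def2-SVP in the gas phase has come to 47.6 kcal/mol below the complex of the two partners; C4-C6 measures 1.67 Å (bond order 0.95), C1-C5 measures 1.76 Å (0.88). From the point at 98% of that stretch the energy has 10.4 kcal/mol yet to fall to the minimum at the product end of the path. The step as a whole has a reaction energy that comes to -58.0 kcal/mol in electronic energy between the minima at the two ends of the path at B3LYP-D3(BJ)/def2-SVP in the gas phase. For steps of this kind the more reliable ωB97M-V/def2-TZVP puts the reaction energy about 9 kcal/mol lower than B3LYP-D3(BJ)/def2-SVP does, which would make it about -67 kcal/mol for this step.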